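In `C[CH:8]=[N+:2]=[N-:4].COC[C:7]#[CH:1]>>COC[C:7]1=[CH:1][C@H:8](C)[N:2]=[N:4]1`, C8 carries a methyl group and one hydrogen and is doubly bound to N2, which bears the formal positive charge, while the terminal N4 bears the formal negative charge. On the other partner, C1 carries the terminal hydrogen of the triple bond, and C7 carries the methoxymethyl group. As drawn, from left to right, this step is a 1,3-dipolar cycloaddition of a diazo compound to an alkyne. Two bonds form, C8-C1 and N4-C7. C8-N2 drops to a single bond, and C1-C7 drops to a double bond. The drawn product holds a ring of five atoms, with C8 as its tetrahedral stereocentre.

The forecaster reasoned that the diazo compound was among the more reactive dipoles, with a high-lying occupied orbital concentrated on C8. It reasoned that the methyl group on C8 would raise that orbital further. The forecaster judged the ether-bearing group on C7 too weakly withdrawing to activate the alkyne. Bending the linear dipole and the linear alkyne was expected to cost energy. The forecaster judged that these costs would offset part of the dipole's reactivity. For the overall energy, the forecaster reasoned that two new bonds would form at the cost of one pi bond from each partner. It reasoned that the dipole would also lose its charge separation. The tetrahedral C8 should keep the gain below that of a tautomeric ring.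

What follows is electronic energy at ωB97M-V/def2-TZVP on geometries from B3LYP-D3(BJ)/def2-SVP in the gas phase, with each barrier counted from the separated molecules, wherever nothing else is named. At the transition state the reacting atoms form a ring of five atoms, and the calculation places this saddle point at a 12.3 kcal/mol barrier at ωB97M-V/def2-TZVP//B3LYP-D3(BJ)/def2-SVP in the gas phase, in electronic energy, above the separated molecules. The blind forecast of 15.0 kcal/mol for the barrier in electronic energy above the separated molecules at ωB97M-V/def2-TZVP//B3LYP-D3(BJ)/def2-SVP in the gas phase lies 2.7 kcal/mol over the calculated value.

The first step away from the bare electronic energy brings in the zero-point term and yields a 13.4 kcal/mol barrier at ωB97M-V/def2-TZVP//B3LYP-D3(BJ)/def2-SVP in the gas phase, in electronic energy with zero-point energy, above the separated molecules. The enthalpy of activation is the enthalpy difference between the transition state and the separated molecules. Enthalpy then appears as a 12.8 kcal/mol barrier at ωB97M-V/def2-TZVP//B3LYP-D3(BJ)/def2-SVP in the gas phase, in enthalpy, above the separated molecules. The harmonic treatment of free energy arrives at a 25.6 kcal/mol barrier at ωB97M-V/def2-TZVP//B3LYP-D3(BJ)/def2-SVP in the gas phase, in free energy (harmonic, 1 atm), above the separated molecules. Handling the low modes after Grimme yields a 26.1 kcal/mol barrier at ωB97M-V/def2-TZVP//B3LYP-D3(BJ)/def2-SVP in the gas phase, in free energy (low modes after Grimme, 1 atm), above the separated molecules. A change of standard state brings a 23.7 kcal/mol barrier at ωB97M-V/def2-TZVP//B3LYP-D3(BJ)/def2-SVP in the gas phase, in free energy (harmonic, 1 M), above the separated molecules. Beside it stands a 24.2 kcal/mol barrier at ωB97M-V/def2-TZVP//B3LYP-D3(BJ)/def2-SVP in the gas phase, in free energy (low modes after Grimme, 1 M), above the separated molecules.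

The question now turns from the kind of energy to the method. One set of structures, the saddle point and the minima on both sides as optimised at B3LYP-D3(BJ)/def2-SVP, gives a barrier in electronic energy above the separated molecules in the gas phase of 9.1 kcal/mol at B3LYP-D3(BJ)/def2-SVP, 10.6 kcal/mol at M06-2X/6-31G(d), 8.3 kcal/mol at PBE0-D3(BJ)/def2-SVP, 9.7 kcal/mol at PBE0-D3(BJ)/def2-TZVP and 12.3 kcal/mol at ωB97M-V/def2-TZVP. Set against B3LYP-D3(BJ)/def2-SVP, M06-2X/6-31G(d)//B3LYP-D3(BJ)/def2-SVP raises the barrier, counted from the separated molecules, by 1.5 kcal/mol; both barriers are in electronic energy in the gas phase. The next two levels share a functional and differ in basis set. Set against B3LYP-D3(BJ)/def2-SVP, PBE0-D3(BJ)/def2-SVP//B3LYP-D3(BJ)/def2-SVP moves the barrier, counted from the separated molecules, by 0.8 kcal/mol: the two values count as about the same; both barriers are in electronic energy in the gas phase. Set against B3LYP-D3(BJ)/def2-SVP, PBE0-D3(BJ)/def2-TZVP//B3LYP-D3(BJ)/def2-SVP moves the barrier, counted from the separated molecules, by 0.6 kcal/mol: the two values count as about the same; both barriers are in electronic energy in the gas phase.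

Beyond the saddle point lies the ring product. The path ends with a reaction energy of -57.0 kcal/mol at ωB97M-V/def2-TZVP//B3LYP-D3(BJ)/def2-SVP in the gas phase, in electronic energy, between the minima at the two ends of the path. The geometry method has a reaction energy of -53.5 kcal/mol at B3LYP-D3(BJ)/def2-SVP in the gas phase, in electronic energy, between the minima at the two ends of the path. The step also shows a reaction energy of -60.7 kcal/mol at ωB97M-V/def2-TZVP//B3LYP-D3(BJ)/def2-SVP in the gas phase, in electronic energy, between the separate, relaxed molecules of the two sides. The blind forecast of -42.0 kcal/mol for the reaction energy in electronic energy between the separate, relaxed molecules of the two sides at ωB97M-V/def2-TZVP//B3LYP-D3(BJ)/def2-SVP in the gas phase lies 18.7 kcal/mol over the calculated value.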